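What happens to this open chain as it closes into two rings, from start to finish?

Let us take it patiently and begin at the reactant end of the path, with the open chain exactly as drawn. The whole step is `FC(F)/[C:3](=[CH:8]\CCC[CH:9]=[CH2:7])[CH:2]=[CH2:6]>>FC(F)[C:3]1=[CH:2][CH2:6][CH2:7][C@H:9]2CCC[C@H:8]21`. Read the left side atom by atom. C6 is a methylene end, joined by a double bond to C2. C2 is joined by a single bond to C3, and C3 by a double bond to C8, so C6, C2, C3 and C8 form a run of four carbons with two double bonds. C3 also carries the difluoromethyl group. From C8 a chain of three methylene groups leads to C9, and C9 is joined by a double bond to C7, the second methylene end.

Now read the right side. The product has a six-membered ring and a five-membered ring, and the two rings share one carbon-carbon bond. That shared bond is C8-C9, one of the two new bonds; C6-C7 is the other. Two bonds form, then, in the same step. In the drawing, C3-C2 rises to a double bond, C8-C3 drops to a single bond, and so do C2-C6 and C9-C7. The difluoromethyl group stays on C3, and the three methylene groups stay between C8 and C9.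

As drawn, from left to right, this step is an intramolecular Diels-Alder reaction.

To follow the atoms along the path, we need a convention for the numbers. The level is B3LYP-D3(BJ)/def2-SVP in the gas phase, the energies are given in electronic energy and a barrier is counted from the minimum at the reactant end of the path, unless something else is named. The bond orders are of Wiberg's kind, in the IAO basis. The path runs in one stage.

Look at the gaps between C8 and C9 and between C6 and C7. 24% into the stretch of the path in which the bonds change, the electronic energy at B3LYP-D3(BJ)/def2-SVP in the gas phase stands at 14.2 kcal/mol above the minimum at the reactant end of the path; C8-C9 is 2.52 Å long (bond order 0.12), C6-C7 is 2.44 Å long (0.16).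

Where does the transition state lie? The transition state is reached at 43% of the stretch of the path in which the bonds change.

How long are C8-C9 and C6-C7 there? 43% into the stretch of the path in which the bonds change, the electronic energy at B3LYP-D3(BJ)/def2-SVP in the gas phase stands at 18.1 kcal/mol above the minimum at the reactant end of the path; C8-C9 is 2.33 Å long (bond order 0.31), C6-C7 is 2.20 Å long (0.39).

How high is the barrier? The calculation arrives at a barrier that comes to 18.1 kcal/mol in electronic energy above the minimum at the reactant end of the path at B3LYP-D3(BJ)/def2-SVP in the gas phase, and beside it stands a barrier that comes to 22.7 kcal/mol in electronic energy above the minimum at the reactant end of the path at ωB97M-V/def2-TZVP//B3LYP-D3(BJ)/def2-SVP in the gas phase.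

How far have the bond changes come at the transition state? Judged by how far the bond changes have come at the transition state, 35% on average (under 40% early, over 60% late), the transition state is early; the per cent of the stretch says where it lies on the way, which is another measure.

Go on along the path and look again at C8-C9 and C6-C7. 50% into the stretch of the path in which the bonds change, the electronic energy at B3LYP-D3(BJ)/def2-SVP in the gas phase stands at 17.3 kcal/mol above the minimum at the reactant end of the path; C8-C9 is 2.27 Å long (bond order 0.41), C6-C7 is 2.12 Å long (0.50). At 50% of that stretch the path is not yet at its end: the energy there lies 58.7 kcal/mol above the minimum at the product end of the path. The calculation gives a -41.4 kcal/mol reaction energy in electronic energy between the minima at the two ends of the path at B3LYP-D3(BJ)/def2-SVP in the gas phase.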